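`C[c:9]1[n:6][n:11][cH:8][n:2][n:3]1.Br[C:4]#[CH:10]>>C[C@:9]12[N:6]=[N:11][C@H:8]([N:2]=[N:3]1)[CH:10]=[C:4]2Br`

`C[c:9]1[n:6][n:11][cH:8][n:2][n:3]1.[CH:4]#[CH:10]>>C[C@@:9]12[N:6]=[N:11][C@@H:8]([N:2]=[N:3]1)[CH:10]=[CH:4]2`

Read from left to right, both reactions drawn here are of one class: each is a Diels-Alder reaction of an azine with an alkyne.

Single change between the two structures: the bromo member carries a bromine atom on C4 of the alkyne, the hydrogen member a hydrogen atom there. Everything else is shared. The azine in both is a methyl tetrazine: a six-membered ring of C9, N6, N11, C8, N2 and N3, four nitrogens and two carbons, with the methyl group on C9 and a hydrogen on C8. The alkyne is bromoacetylene in the bromo member and acetylene in the hydrogen member; its triple bond joins C4 and C10, and C10 bears a hydrogen in both. No bond breaks as drawn; C9-C4 forms and C8-C10 forms, two new bonds. C4-C10 drops to a double bond. Each of C9-N3, N2-C8, C9-N6 and N11-C8 drops to a single bond. Each of N3-N2 and N6-N11 rises to a double bond. The changed group sits directly on a reacting atom: C4, which bonds to C9. Each product is bicyclic, with C9 and C8 as bridgeheads linked by three two-atom bridges: N6-N11, N3-N2 and C4-C10, each a double bond. The bromine of the bromo member's product stays on C4.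

All barriers here are electronic energies from one level, B3LYP-D3(BJ)/def2-SVP; both media use one set of geometries, optimised in the gas phase; the zero of both barriers is the separated molecules; a gap is called only where it is larger than 1.0 kcal/mol.

In the gas phase, the bromo member has a barrier of 15.5 kcal/mol and the hydrogen member one of 14.2 kcal/mol: the two lie 1.3 kcal/mol apart, and the hydrogen member has the lower barrier.

For the bromo member the barrier in a conductor-like polarizable continuum model of toluene is 15.7 kcal/mol, for the hydrogen member it is 14.2 kcal/mol; the gap is 1.5 kcal/mol, and the lower barrier is the hydrogen member's.

Going from the gas phase to the conductor-like model of toluene, the barrier of the bromo member moves by +0.2 kcal/mol, that of the hydrogen member by 0.0 kcal/mol; the gap between the two, counted as the hydrogen member's barrier less the bromo member's, changes from -1.3 kcal/mol to -1.5 kcal/mol, by 0.2 kcal/mol.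

With 150 pairs of 119 reactions of this class counted, the median size of a barrier's move is 0.2 kcal/mol, that of a gap's move 0.2 kcal/mol; 0.5 kcal/mol or less is the move of eight gaps in ten; taken over the 74 pairs whose gap is called in the gas phase: the same order in the conductor-like model of toluene in 60, the other order in none, too close to call in 14; this pair is among those counted.

Where a further pair of the class comes in, take the gap in the gas phase as the estimate of the gap in the conductor-like model of toluene, usually to within 0.5 kcal/mol; a barrier by itself moves by 0.2 kcal/mol in the median, no further than a gap (0.2 kcal/mol); what is counted is what the change of medium does to a pair's gap, not the error of the continuum model.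

This pair's gap moves by 0.2 kcal/mol, within the allowance of 0.5 kcal/mol; the pair's order holds: the hydrogen member has the lower barrier in the gas phase and in the conductor-like model of toluene.

How often such an estimate holds was counted on some computed cases of the class; for further cases it may hold less often.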